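`COc1cccc([C:10]2=[CH:2][C:9](=[O:3])[C:6](=[O:5])[O:7]2)c1>>COc1cccc([C:10]([CH:2]=[C:9]=[O:3])=[O:7])c1.[C-:6]#[O+:5]`

`FC(F)[C:10]1=[CH:2][C:9](=[O:3])[C:6](=[O:5])[O:7]1>>FC(F)[C:10]([CH:2]=[C:9]=[O:3])=[O:7].[C-:6]#[O+:5]`

The pair shown is made of two reactions of a single class: from left to right as drawn, a loss of carbon monoxide from a furan-2,3-dione to an alpha-oxoketene each time.

The 3-methoxyphenyl member and the difluoromethyl member share one reacting core. The left-hand side of each is a single molecule, a five-membered ring of C10, C2, C9, C6 and O7, with O3 on C9 and O5 on C6. The right-hand side of each is two molecules: carbon monoxide and an open chain. Both reactions are drawn with the same changes of bonds. O7-C6 breaks and C6-C9 breaks, which opens the ring and releases C6 and O5 as carbon monoxide. In that molecule, C6-O5 is drawn as a triple bond. O7 is then bonded to C10 alone, and O7-C10 rises to a double bond. C2-C10 drops to a single bond, and C9-C2 rises to a double bond, which gives the chain its ketene end at C2, C9 and O3. No pair of atoms is bonded on the right-hand side that is unbonded on the left-hand side.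

The one group that is changed is the substituent on C10: 3-methoxyphenyl in one member, difluoromethyl in the other. On both sides it sits directly on C10, an atom whose bonds to O7 and C2 change. On the left-hand side C10 is a ring carbon; on the right-hand side it is the carbonyl carbon of the chain. O7 stands between C10 and the broken O7-C6.

The four reaction energies are computed at B3LYP-D3(BJ)/def2-SVP for the gas phase; lower means further towards the negative; at 1.0 kcal/mol or less apart, two reaction energies are too close to call; the structures of reactants and products were optimised once, at B3LYP-D3(BJ)/def2-SVP, and their harmonic frequencies come from that level too; a reaction energy is, for both members, the difference between the separate, relaxed molecules of the two sides, left-hand side subtracted from right-hand side; a molecule's zero-point-corrected energy takes in, beside the electronic energy, the energy that its harmonic vibrations keep at absolute zero.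

In electronic energy, 22.4 kcal/mol is computed as the reaction energy of the 3-methoxyphenyl member, 16.5 kcal/mol as that of the difluoromethyl member; the difluoromethyl member's reaction energy is the lower of the two, by 5.9 kcal/mol.

The reaction energies in the zero-point-corrected energy are 18.0 kcal/mol (the 3-methoxyphenyl member) and 12.1 kcal/mol (the difluoromethyl member): a difference of 5.9 kcal/mol, and the difluoromethyl member lies lower.

The difference, the difluoromethyl member's reaction energy less the 3-methoxyphenyl member's, is what a formal exchange would cost or give: the difluoromethyl member's reaction forwards together with the 3-methoxyphenyl member's backwards.

Between electronic energy and the zero-point-corrected energy the shifts in reaction energy are -4.4 kcal/mol for the 3-methoxyphenyl member, -4.4 kcal/mol for the difluoromethyl member: the difference stays at -5.9 kcal/mol, the same to the tenth.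

Within the class (341 counted pairs from 235 reactions), the median sizes are 4.3 kcal/mol for the shift of a reaction energy and 0.1 kcal/mol for the change of a difference; in eight pairs out of ten the change stays at 0.2 kcal/mol or less; a lower member is named in electronic energy in 196 pairs; in the zero-point-corrected energy that member stays lower in 193, gives way in none, and the call is too close in 3; that count includes this pair.

For one more pair from the class, the difference in electronic energy serves as the estimate in the zero-point-corrected energy, to within 0.2 kcal/mol eight times out of ten; the lower member stays the lower in 193 of 196 pairs that can be ranked; single reaction energies are shifted at least twice as much, 4.3 kcal/mol against 0.1 kcal/mol in the median; the 0.2 kcal/mol reflects how the differences scatter, not how accurate the harmonic treatment is.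

The rule holds exactly here: the difference is the same to the tenth at both settings; the ranking is the same both times: the difluoromethyl member lies lower in electronic energy and in the zero-point-corrected energy.

How often such an estimate holds was counted on some computed cases of the class; for further cases it may hold less often.

With the geometries unchanged, a better level, ωB97M-V/def2-TZVP, gives electronic reaction energies of +14.2 kcal/mol for the 3-methoxyphenyl member and +9.9 kcal/mol for the difluoromethyl member.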